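Let us start with what is drawn on the board, `Cl[C:7]([CH:3]=[CH2:2])=[CH2:4]` beside `Fc1cccc(C[CH:9]=[O:5])c1`. In the first molecule the chlorine sits on C7, an internal carbon of the diene. C7 also carries the methylene end C4 and is joined to C3, which carries the other methylene end, C2. C4 is thus bonded directly to the chlorine-bearing carbon, while C2 is bonded to C3, which bears a hydrogen. In the second molecule the carbonyl carbon C9 carries a hydrogen and a methylene group, and that methylene group is attached to a fluorinated benzene ring.

Which atoms pair up? C9 and O5 must each find a methylene end of the diene, and there are two ways to do it. One way we draw like this: `Cl[C:7]([CH:3]=[CH2:2])=[CH2:4].Fc1cccc(C[CH:9]=[O:5])c1>>Fc1cccc(C[C@H:9]2[CH2:4][C:7](Cl)=[CH:3][CH2:2][O:5]2)c1`. Here C4-C9 forms and C2-O5 forms, and this regiochemistry goes by the name meta. The other way we draw like this: `Cl[C:7]([CH:3]=[CH2:2])=[CH2:4].Fc1cccc(C[CH:9]=[O:5])c1>>Fc1cccc(C[C@@H:9]2[CH2:2][CH:3]=[C:7](Cl)[CH2:4][O:5]2)c1`. Here C2-C9 forms and C4-O5 forms, and this one goes by the name para. In both drawings C9-O5 drops to a single bond, C3-C7 gains double-bond character, and C2-C3 and C4-C7 each drop to a single bond. Each regiochemistry comes as endo and as exo, and at every transition state the reacting atoms form a ring of six atoms. We now have four names on the board: exo meta, giving `Fc1cccc(C[C@H]2CC(Cl)=CCO2)c1`; exo para, giving `Fc1cccc(C[C@@H]2CC=C(Cl)CO2)c1`; endo para, giving `Fc1cccc(C[C@H]2CC=C(Cl)CO2)c1`; and endo meta, giving `Fc1cccc(C[C@@H]2CC(Cl)=CCO2)c1`. Within each regiochemistry the endo and exo products are drawn as mirror images, but the hand is arbitrary, since each path gives both enantiomers.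

What would one say from these structures alone? The forecaster reasoned that the electron-poor carbon C9 would pair with the diene end best able to donate electrons. The forecaster argued that the chlorine on C7 would feed lone-pair density into C4 and would help carry positive character over C7, C3 and C2. The forecaster reasoned that this would favour the two meta paths, and that the para paths would lie above them. The forecaster thought that the fluorinated ring could fold over the diene and gain dispersion contact in the endo arrangement. The forecaster judged that endo would lie below exo within each regiochemistry, by a margin below the regiochemical gap. The forecaster expected that the barriers would rise in the order endo meta, exo meta, endo para, exo para.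

What follows is electronic energy at ωB97M-V/def2-TZVP on geometries from B3LYP-D3(BJ)/def2-SVP in the gas phase, with each barrier counted from the separated molecules, wherever nothing else is named. Now the four barriers. The blind forecast that the barriers would rise in the order the endo meta path, the exo meta path, the endo para path and the exo para path holds as far as the calculation tells them apart: in rising order of the barrier in electronic energy above the separated molecules at ωB97M-V/def2-TZVP//B3LYP-D3(BJ)/def2-SVP in the gas phase: the endo meta path, 23.2 kcal/mol, and the exo meta path, 23.6 kcal/mol, about the same; the endo para path, 25.1 kcal/mol; the exo para path, 26.4 kcal/mol.

Let us walk along each path to its saddle point. By bond order is meant the Wiberg bond order in the IAO basis, by charge the IAO charge, at B3LYP-D3(BJ)/def2-SVP. We take the two new bonds of each path in the order of our four names. C4-C9 has covered 49% of the way to its product bond order at the transition state of the exo meta path, and C2-O5 has covered 34% of the way to its product bond order. Turning to the para regiochemistry, C2-C9 has covered 46% of the way to its product bond order at the transition state of the exo para path, while C4-O5 has covered 38% of the way to its product bond order. With the endo form of para, C2-C9 has covered 47% of the way to its product bond order at the transition state of the endo para path, and C4-O5 has covered 36% of the way to its product bond order. Back on the meta side, C4-C9 has covered 46% of the way to its product bond order at the transition state of the endo meta path, and C2-O5 has covered 36% of the way to its product bond order. The transition state is central in all four paths.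

What about the charges on the carbonyl atoms? We find 0.17 e on C9 at the transition state of the exo meta path and -0.46 e on O5. The neighbouring column on the board has 0.16 e on C9 at the transition state of the exo para path and -0.44 e on O5. Then we write down 0.17 e on C9 at the transition state of the endo para path and -0.44 e on O5. The fourth entry has 0.18 e on C9 at the transition state of the endo meta path and -0.44 e on O5. The two diene ends carry -0.31 e on C4 at the transition state of the exo meta path and -0.12 e on C2, and in the para case we find -0.29 e on C2 at the transition state of the exo para path and -0.13 e on C4.

Now the pairs, with the endo meta path as our reference. The barrier in electronic energy above the separated molecules at ωB97M-V/def2-TZVP//B3LYP-D3(BJ)/def2-SVP in the gas phase of the exo meta path and that of the endo meta path lie 0.4 kcal/mol apart, which counts as about the same. The endo meta path and the exo meta path lie too close to name a winner. Within endo, the barrier in electronic energy above the separated molecules at ωB97M-V/def2-TZVP//B3LYP-D3(BJ)/def2-SVP in the gas phase of the endo para path lies 1.9 kcal/mol above that of the endo meta path. For the remaining pair, the barrier in electronic energy above the separated molecules at ωB97M-V/def2-TZVP//B3LYP-D3(BJ)/def2-SVP in the gas phase of the exo para path lies 3.2 kcal/mol above that of the endo meta path. We are left with a range of 3.2 kcal/mol between the lowest and the highest value of the barrier in electronic energy above the separated molecules at ωB97M-V/def2-TZVP//B3LYP-D3(BJ)/def2-SVP in the gas phase in the series.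

Beside these stands a second set of barriers, starting with a 17.4 kcal/mol barrier in electronic energy above the separated molecules at B3LYP-D3(BJ)/def2-SVP in the gas phase on the exo meta path. Next to it we write a 20.2 kcal/mol barrier in electronic energy above the separated molecules at B3LYP-D3(BJ)/def2-SVP in the gas phase on the exo para path. Then comes a 17.7 kcal/mol barrier in electronic energy above the separated molecules at B3LYP-D3(BJ)/def2-SVP in the gas phase on the endo para path. The set is complete with a 16.7 kcal/mol barrier in electronic energy above the separated molecules at B3LYP-D3(BJ)/def2-SVP in the gas phase on the endo meta path.

Finally, the ring products. In rising order of the reaction energy in electronic energy between the separate, relaxed molecules of the two sides at ωB97M-V/def2-TZVP//B3LYP-D3(BJ)/def2-SVP in the gas phase: the endo meta path, -29.9 kcal/mol, and the endo para path, -29.4 kcal/mol, and the exo meta path, -29.4 kcal/mol, and the exo para path, -29.0 kcal/mol, about the same. Within each regiochemistry, the gap between the endo and exo reaction energies can only come from the conformers computed.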